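The azomethine ylide `C/[N+:8]([CH2-:2])=[CH:7]\C#N` bears a cyano group and a hydrogen on C7, a methyl group on N8 and two hydrogens on C2, with the formal positive charge on N8 and the formal negative charge on C2. The alkene `CO[C:6](C)=[CH2:4]` bears a methoxy group and a methyl group on C6, and C4 is a methylene end. The reaction as drawn is `C/[N+:8]([CH2-:2])=[CH:7]\C#N.CO[C:6](C)=[CH2:4]>>CO[C@@:6]1(C)[CH2:2][N:8](C)[C@@H:7](C#N)[CH2:4]1`. The step drawn here, read from left to right, is a 1,3-dipolar cycloaddition of an azomethine ylide to an alkene. Two bonds form, each between a carbon of the ylide and a carbon of the alkene. C7-C4 joins the carbon bearing the cyano group to the methylene end of the alkene, and C2-C6 joins the methylene end of the ylide to the carbon bearing the methoxy and methyl groups. C4-C6 and C7-N8 each drop to a single bond. The product `CO[C@@:6]1(C)[CH2:2][N:8](C)[C@@H:7](C#N)[CH2:4]1` has a new five-membered ring of C2, N8, C7, C4 and C6, and it is neutral, with N8 now an amine nitrogen. C6 and C7 are now stereocentres: C6 bears the methoxy and methyl groups between the ring carbons C2 and C4, and C7 bears the cyano group and a hydrogen.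
Electronic energies in the gas phase, barriers from the separated molecules; both levels on geometries from B3LYP-D3(BJ)/def2-SVP. The barrier of this step: 16.1 kcal/mol at B3LYP/def2-SVP; 6.6 kcal/mol at B3LYP-D3(BJ)/def2-SVP; the move, -9.5 kcal/mol. Over 61 steps of the class, computed alike, that change has a median of -9.1 kcal/mol; its middle eight tenths run from -10.1 kcal/mol to -7.9 kcal/mol: this step lies inside that span. For a next step of this class computed alike, add the class's median to its barrier at B3LYP/def2-SVP and allow 1.2 kcal/mol either way for the barrier at B3LYP-D3(BJ)/def2-SVP: in the class itself that held for eight of ten or more of the steps. This step itself: 16.1 kcal/mol at B3LYP/def2-SVP against 6.6 kcal/mol at B3LYP-D3(BJ)/def2-SVP, 9.5 kcal/mol apart; with the median added 7.0 kcal/mol, 0.4 kcal/mol apart: within the allowance. The 61 steps counted include this step.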